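`O/[CH:1]=[C:9](\O)[CH:7]=[CH2:5]`

I start with the bonds. C1-C5 forms. C9-C1, drawn double in the reactant, drops to a single bond. C9-C7, drawn single, rises to a double bond. C7-C5, drawn double, drops to a single bond. That is the whole list.

Now the structures. The reactant is `O/[CH:1]=[C:9](\O)[CH:7]=[CH2:5]`. It is an open chain of four carbons, C1, C9, C7, C5, in that sequence. C1 bears a hydroxyl group and one hydrogen. C9 bears the second hydroxyl group. C5 is the methylene end. The product is `O[C@@H:1]1[CH2:5][CH:7]=[C:9]1O`. The two chain ends are joined, so a ring of four carbons closes. C1 is now a stereocentre with its hydroxyl group, and the one remaining double bond lies between C7 and C9. At the saddle point the reacting atoms form a ring of four atoms. No atom leaves and none arrives, and both hydroxyl groups stay where they were.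

I need a convention for the energies, and I fix it now: what follows is electronic energy at B3LYP-D3(BJ)/def2-SVP in the gas phase wherever nothing else is named, with each barrier counted from the minimum at the reactant end of the path. The saddle point and the minima on both sides were optimised there. Every other level is a single point on those geometries.

What do I want to know? How high is the barrier at the geometry's own level? What do the other levels give for it? How much does the number move when the level changes?

I take the barriers. For the ring closure the calculation gives a barrier of 36.8 kcal/mol in electronic energy above the minimum at the reactant end of the path at B3LYP-D3(BJ)/def2-SVP in the gas phase. With the dispersion term left out, it gives a barrier of 37.1 kcal/mol in electronic energy above the minimum at the reactant end of the path at B3LYP/def2-SVP//B3LYP-D3(BJ)/def2-SVP in the gas phase. I go on to the next functional, where it gives a barrier of 38.3 kcal/mol in electronic energy above the minimum at the reactant end of the path at M06-2X/def2-TZVP//B3LYP-D3(BJ)/def2-SVP in the gas phase. The third functional yields a barrier of 37.1 kcal/mol in electronic energy above the minimum at the reactant end of the path at ωB97M-V/def2-TZVP//B3LYP-D3(BJ)/def2-SVP in the gas phase.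

Next the reaction energies, in the same order. The calculation gives a reaction energy of 9.8 kcal/mol in electronic energy between the minima at the two ends of the path at B3LYP-D3(BJ)/def2-SVP in the gas phase. The same functional with its dispersion term left out gives a reaction energy of 9.8 kcal/mol in electronic energy between the minima at the two ends of the path at B3LYP/def2-SVP//B3LYP-D3(BJ)/def2-SVP in the gas phase. Then comes a reaction energy of 7.9 kcal/mol in electronic energy between the minima at the two ends of the path at M06-2X/def2-TZVP//B3LYP-D3(BJ)/def2-SVP in the gas phase. After that comes a reaction energy of 6.5 kcal/mol in electronic energy between the minima at the two ends of the path at ωB97M-V/def2-TZVP//B3LYP-D3(BJ)/def2-SVP in the gas phase.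

Now the shifts of the barrier. For the dispersion term, at B3LYP-D3(BJ)/def2-SVP, in electronic energy, the D3(BJ) dispersion term moves the barrier, counted from the minimum at the reactant end of the path, by 0.3 kcal/mol, which counts as about the same. For the second functional, going from B3LYP-D3(BJ)/def2-SVP to M06-2X/def2-TZVP//B3LYP-D3(BJ)/def2-SVP, in electronic energy in the gas phase, raises the barrier, counted from the minimum at the reactant end of the path, by 1.5 kcal/mol. For the third, going from B3LYP-D3(BJ)/def2-SVP to ωB97M-V/def2-TZVP//B3LYP-D3(BJ)/def2-SVP, in electronic energy in the gas phase, moves the barrier, counted from the minimum at the reactant end of the path, by 0.4 kcal/mol, which counts as about the same.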